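`CS(=O)(=O)[N:9]=[N+:5]=[N-:8].C/[CH:7]=[CH:4]/[N+](=O)[O-]`

Five atoms make up the ring in which the bonds change: N9, N5 and N8 from one molecule, C4 and C7 from the other. The reaction as drawn is `CS(=O)(=O)[N:9]=[N+:5]=[N-:8].C/[CH:7]=[CH:4]/[N+](=O)[O-]>>CS(=O)(=O)[N:9]1[N:5]=[N:8][C@@H:4]([N+](=O)[O-])[C@@H:7]1C`. As drawn, from left to right, this step is a 1,3-dipolar cycloaddition of an azide to an alkene. Two bonds form, N9-C7 and N8-C4. The sulfonyl group stands on N9, the nitro group on C4 and the methyl group on C7. In the same step, N9-N5 drops to a single bond, and C7-C4 drops to a single bond. The product is a five-membered ring with three nitrogen atoms in a row and two adjacent carbon atoms.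

How high is the barrier of this step? From which starting point is it counted, what happens to the number when the method changes, and what happens when a surrounding medium enters? A number needs a convention, and here it is this: the setting, unless another is named: electronic energy, ωB97M-V/def2-TZVP//B3LYP-D3(BJ)/def2-SVP, the gas phase, with a barrier measured from the separated molecules. For the saddle point, the calculation gives a barrier of 17.0 kcal/mol above the separated molecules, in electronic energy at ωB97M-V/def2-TZVP//B3LYP-D3(BJ)/def2-SVP in the gas phase.

The two partners also form a complex, and this minimum offers a starting point of its own. Counted from there, the same saddle point has a barrier of 24.7 kcal/mol above the complex of the two partners, in electronic energy at ωB97M-V/def2-TZVP//B3LYP-D3(BJ)/def2-SVP in the gas phase. How far apart do the two zeros lie? Counted from the complex of the two partners the barrier in electronic energy at B3LYP-D3(BJ)/def2-SVP in the gas phase is 11.4 kcal/mol higher than counted from the separated molecules. Keep basis-set superposition in mind: with a double-zeta basis, partners that sit close use each other's basis functions, so the complex and the saddle point both come out a few kcal/mol too low relative to the separated molecules.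

What does a change of method do on fixed structures? Level after level on the same structures (the saddle point and the minima on both sides, from B3LYP-D3(BJ)/def2-SVP), the barrier in electronic energy above the separated molecules in the gas phase reads 9.8 kcal/mol at B3LYP-D3(BJ)/def2-SVP, 15.2 kcal/mol at B3LYP-D3(BJ)/def2-TZVP, 13.9 kcal/mol at M06-2X/6-31G(d), 19.4 kcal/mol at M06-2X/def2-TZVP and 17.0 kcal/mol at ωB97M-V/def2-TZVP. Each value can also be set against the level that produced the geometries. Staying with the same functional, with B3LYP-D3(BJ)/def2-SVP as the reference, B3LYP-D3(BJ)/def2-TZVP//B3LYP-D3(BJ)/def2-SVP gives a barrier, counted from the separated molecules, that is 5.4 kcal/mol higher, in electronic energy in the gas phase. Changing the functional, with B3LYP-D3(BJ)/def2-SVP as the reference, M06-2X/6-31G(d)//B3LYP-D3(BJ)/def2-SVP gives a barrier, counted from the separated molecules, that is 4.1 kcal/mol higher, in electronic energy in the gas phase. Changing the basis set as well, with B3LYP-D3(BJ)/def2-SVP as the reference, M06-2X/def2-TZVP//B3LYP-D3(BJ)/def2-SVP gives a barrier, counted from the separated molecules, that is 9.6 kcal/mol higher, in electronic energy in the gas phase.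

The last question concerns the surrounding medium, and three continuum treatments bear on it. In the calculation, going from the gas phase to the SMD (solvation model based on density) continuum model of acetonitrile at B3LYP-D3(BJ)/def2-SVP, in electronic energy, raises the barrier, counted from the separated molecules, by 2.0 kcal/mol. Changing the continuum model, going from the gas phase to a conductor-like polarizable continuum model of acetonitrile at B3LYP-D3(BJ)/def2-SVP, in electronic energy, raises the barrier, counted from the separated molecules, by 3.4 kcal/mol. Changing the solvent, going from the gas phase to a conductor-like polarizable continuum model of toluene at B3LYP-D3(BJ)/def2-SVP, in electronic energy, raises the barrier, counted from the separated molecules, by 1.9 kcal/mol.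

Where does the step lead? The step has a -18.9 kcal/mol reaction energy between the minima at the two ends of the path, in electronic energy at ωB97M-V/def2-TZVP//B3LYP-D3(BJ)/def2-SVP in the gas phase. The path shows a -13.3 kcal/mol reaction energy between the minima at the two ends of the path, in electronic energy at B3LYP-D3(BJ)/def2-SVP in the gas phase.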